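`CC(=O)OC[C:6]1([C:3](C)=O)[CH:4]=[CH:1][CH:9]=[CH:7]1`

A: C3-C4 forms and C3-C6 breaks in `CC(=O)OC[C:6]1([C:3](C)=O)[CH:4]=[CH:1][CH:9]=[CH:7]1>>CC(=O)OC[C:6]1=[CH:7][CH:9]=[CH:1][C@H:4]1[C:3](C)=O`. The step drawn here, read from left to right, is a [1,5]-sigmatropic shift of an acyl group around a cyclopentadiene ring.

B: Where do C4 and C6 sit in the ring?

A: They are neighbours in a ring of five carbons: C6, C4, C1, C9 and C7. C6 also carries the side chain with the ester group, and it keeps that chain. C3 is the carbonyl carbon of the acetyl group, and it travels from C6 to C4.

B: The double bonds of the ring have to shift as well, then.

A: Yes. C6-C7 rises to a double bond, C1-C9 rises to a double bond, C4-C1 drops to a single bond, and C9-C7 drops to a single bond.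

B: Where were the structures found?

A: The saddle point and the minima on both sides were optimised at B3LYP-D3(BJ)/def2-SVP. Every other level enters as a single point on those geometries.

B: Two questions, then. How high is the barrier for carrying C3 across to C4, and how far does that number differ from level to level?

A: What follows is electronic energy at B3LYP-D3(BJ)/def2-SVP in the gas phase, with each barrier counted from the reactant at its lowest located minimum, wherever nothing else is named. The saddle point of this step yields a barrier that comes to 19.4 kcal/mol above the reactant at its lowest located minimum, in electronic energy at B3LYP-D3(BJ)/def2-SVP in the gas phase.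

B: And the single points?

A: The first of them yields a barrier that comes to 19.8 kcal/mol above the reactant at its lowest located minimum, in electronic energy at B3LYP/6-31G(d)//B3LYP-D3(BJ)/def2-SVP in the gas phase. The second yields a barrier that comes to 20.2 kcal/mol above the reactant at its lowest located minimum, in electronic energy at M06-2X/6-311+G(d,p)//B3LYP-D3(BJ)/def2-SVP in the gas phase.

B: Now the two ends of the step. Where does the product stand against the reactant?

A: The level of the geometries returns a reaction energy that comes to -3.1 kcal/mol between the reactant and the product, each at its lowest located minimum, in electronic energy at B3LYP-D3(BJ)/def2-SVP in the gas phase. The first single point returns a reaction energy that comes to -2.9 kcal/mol between the reactant and the product, each at its lowest located minimum, in electronic energy at B3LYP/6-31G(d)//B3LYP-D3(BJ)/def2-SVP in the gas phase. The second returns a reaction energy that comes to -1.6 kcal/mol between the reactant and the product, each at its lowest located minimum, in electronic energy at M06-2X/6-311+G(d,p)//B3LYP-D3(BJ)/def2-SVP in the gas phase.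

B: Back to the barrier. How far do the two single points stand from the level of the geometries?

A: Set against B3LYP-D3(BJ)/def2-SVP, B3LYP/6-31G(d)//B3LYP-D3(BJ)/def2-SVP moves the barrier, counted from the reactant at its lowest located minimum, by 0.4 kcal/mol: the two values count as about the same; both barriers are in electronic energy in the gas phase. Set against B3LYP-D3(BJ)/def2-SVP, M06-2X/6-311+G(d,p)//B3LYP-D3(BJ)/def2-SVP moves the barrier, counted from the reactant at its lowest located minimum, by 0.8 kcal/mol: the two values count as about the same; both barriers are in electronic energy in the gas phase.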